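Two bonds have to be made in `CS(=O)(=O)[N:5]=[N+:8]=[N-:1].COC[C:7](C)=[CH2:2]>>COC[C@:7]1(C)[N:5](S(C)(=O)=O)[N:8]=[N:1][CH2:2]1`: N5-C7 and N1-C2. N5 is the azide nitrogen that carries the sulfonyl group, and N1 is the terminal nitrogen of the azide. C7 is the alkene carbon that bears the methyl group and the methoxymethyl group, and C2 is the methylene end of the same alkene. None of the drawn bonds has to be broken outright. N5-N8 drops to a single bond, and C7-C2 drops to a single bond. As drawn, from left to right, this step is a 1,3-dipolar cycloaddition of an azide to an alkene. C7 is joined to N5 and C2 to N1, so a ring closes: the product `COC[C@@:7]1(C)[CH2:2][N:1]=[N:8][N:5]1S(C)(=O)=O` has the five ring atoms N5, N8, N1, C2 and C7. The formal charges that N8 and N1 bear in the azide are absent from the product, and N5 ends up bonded to sulfur, C7 and N8.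

The saddle point and the minima on both sides were optimised at B3LYP-D3(BJ)/def2-SVP, and at the saddle point the reacting atoms form a ring of five atoms. Every other level below is a single point on those geometries. How high is the saddle point, what energy separates the two sides of the step, and how far do these numbers differ from level to level? The level is B3LYP-D3(BJ)/def2-SVP in the gas phase, the energies are given in electronic energy and a barrier is counted from the separated molecules, unless something else is named. The calculation gives a barrier of 7.0 kcal/mol in electronic energy above the separated molecules at B3LYP-D3(BJ)/def2-SVP in the gas phase. For the step as a whole it yields a -33.0 kcal/mol reaction energy in electronic energy between the separate, relaxed molecules of the two sides at B3LYP-D3(BJ)/def2-SVP in the gas phase.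

The same functional with another basis set comes next, as the second level. Single points with that basis set place the saddle point at a barrier of 12.5 kcal/mol in electronic energy above the separated molecules at B3LYP-D3(BJ)/def2-TZVP//B3LYP-D3(BJ)/def2-SVP in the gas phase. The step as a whole then carries a -23.8 kcal/mol reaction energy in electronic energy between the separate, relaxed molecules of the two sides at B3LYP-D3(BJ)/def2-TZVP//B3LYP-D3(BJ)/def2-SVP in the gas phase. Set against B3LYP-D3(BJ)/def2-SVP, B3LYP-D3(BJ)/def2-TZVP//B3LYP-D3(BJ)/def2-SVP raises the barrier, counted from the separated molecules, by 5.5 kcal/mol; both barriers are in electronic energy in the gas phase.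

The third level changes functional and basis set at once. What does the saddle point cost there? On those geometries it carries a barrier of 13.3 kcal/mol in electronic energy above the separated molecules at M06-2X/6-311+G(d,p)//B3LYP-D3(BJ)/def2-SVP in the gas phase. For the two sides of the step there stands a -36.1 kcal/mol reaction energy in electronic energy between the separate, relaxed molecules of the two sides at M06-2X/6-311+G(d,p)//B3LYP-D3(BJ)/def2-SVP in the gas phase. Set against B3LYP-D3(BJ)/def2-SVP, M06-2X/6-311+G(d,p)//B3LYP-D3(BJ)/def2-SVP raises the barrier, counted from the separated molecules, by 6.3 kcal/mol; both barriers are in electronic energy in the gas phase.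

The fourth level takes yet another functional, on the basis set of the second level. On the same geometries the saddle point comes to a barrier of 15.6 kcal/mol in electronic energy above the separated molecules at ωB97M-V/def2-TZVP//B3LYP-D3(BJ)/def2-SVP in the gas phase. The two sides of the step are then separated by a -33.4 kcal/mol reaction energy in electronic energy between the separate, relaxed molecules of the two sides at ωB97M-V/def2-TZVP//B3LYP-D3(BJ)/def2-SVP in the gas phase. Set against B3LYP-D3(BJ)/def2-SVP, ωB97M-V/def2-TZVP//B3LYP-D3(BJ)/def2-SVP raises the barrier, counted from the separated molecules, by 8.6 kcal/mol; both barriers are in electronic energy in the gas phase.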